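Start with the frontier orbitals of the two molecules: partner A is `[CH2:6]=[CH:3][O:8][B:1](C)C`, which bears B1, C3, C6 and O8, and partner B is `C[C@H](Br)[CH:7]=[O:5]`, which bears O5 and C7. The calculation places the HOMO of partner A at -6.9 eV at B3LYP-D3(BJ)/def2-SVP and the LUMO of partner A at 0.0 eV at B3LYP-D3(BJ)/def2-SVP. For the other molecule it has the HOMO of partner B at -7.4 eV at B3LYP-D3(BJ)/def2-SVP and the LUMO of partner B at -1.7 eV at B3LYP-D3(BJ)/def2-SVP.

Which filled orbital lies closer to which empty one? The gap from the HOMO of partner B to the LUMO of partner A at B3LYP-D3(BJ)/def2-SVP, 7.4 eV, is larger than the gap from the HOMO of partner A to the LUMO of partner B at B3LYP-D3(BJ)/def2-SVP, 5.2 eV.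

Now the structures, with every reacting atom labelled: `C[B:1](C)[O:8][CH:3]=[CH2:6].C[C@H](Br)[CH:7]=[O:5]>>C[C@H](Br)[C@H:7]([CH2:6][CH:3]=[O:8])[O:5][B:1](C)C`. The step drawn here, read from left to right, is an aldol addition of a boron enolate to an aldehyde over a ring of six in which boron passes from the enolate's oxygen to the aldehyde's.

Which bonds have to change? Two bonds form and one breaks: C6-C7 is a new bond, B1-O5 is a new bond, and O8-B1 is lost. In the drawing, C3-O8 rises to a double bond. C6-C3 drops to a single bond, and O5-C7 drops to a single bond.

Which groups stand on the reacting atoms? C6 is a methylene end bonded to C3. B1 carries two methyl groups besides O8. C7 bears O5, one hydrogen and a neighbouring carbon that holds bromine and a methyl group. The reacting atoms form a ring of six, and at the saddle point this ring is a chair.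

What does that chair look like in numbers? The optimised structure has C6-C7 at 2.38 Å and B1-O5 at 1.62 Å and O8-B1 at 1.51 Å at the transition state. For comparison, the path starts with O8-B1 measuring 1.38 Å at the reactant end of the path. It ends with C6-C7 measuring 1.52 Å at the product end of the path and B1-O5 measuring 1.37 Å.

How far has each bond come? The charges are IAO charges and the bond orders are of Wiberg's kind, in the IAO basis, at B3LYP-D3(BJ)/def2-SVP. C6-C7 has covered 25% of the way to its product bond order at the transition state. B1-O5 has covered 51% of the way to its product bond order, and O8-B1 has covered 30% of the way to its product bond order. For the exchange at boron, at the transition state, O8-B1 is less advanced than B1-O5.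

Where on the way from reactant to product does this point lie? On average the three forming and breaking bonds stand at 35% of their change in bond order at the transition state, and this is an early transition state.

Which motion carries the system across? The saddle point has a single imaginary frequency of 169i cm-1, and C6-C7 makes up 93% of the stretching of the three forming and breaking bonds in the imaginary mode.

Which way has charge moved between the two molecules? Partner B has given up 0.13 e of charge at the transition state, and partner A has taken up 0.13 e of charge at the transition state.

What does it cost to bend each partner into this shape? Unless something else is named, an energy here is an electronic energy with zero-point energy at ωB97M-V/def2-TZVP on geometries from B3LYP-D3(BJ)/def2-SVP in the gas phase and a barrier is counted from the complex of the two partners. For the bending itself, the electronic distortion energy of partner B at B3LYP-D3(BJ)/def2-SVP in the gas phase, 6.9 kcal/mol, is smaller than that of partner A, 32.4 kcal/mol. Against that cost stands an electronic interaction energy of -40.0 kcal/mol between the two distorted partners at the transition state at B3LYP-D3(BJ)/def2-SVP in the gas phase.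

How high is the barrier, then? The calculation gives a barrier that comes to 9.8 kcal/mol above the complex of the two partners, in electronic energy with zero-point energy at ωB97M-V/def2-TZVP//B3LYP-D3(BJ)/def2-SVP in the gas phase.

Where does the step end? Its balance is a -21.9 kcal/mol reaction energy between the minima at the two ends of the path, in electronic energy with zero-point energy at ωB97M-V/def2-TZVP//B3LYP-D3(BJ)/def2-SVP in the gas phase.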